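Given the step `C[N:2]1[CH2:9][C@@:7](C)(C(F)(F)F)[C:3]1=O>>C[N:2]=[C:3]=O.C[C:7](C(F)(F)F)=[CH2:9]` and its relative `CCC[C@:7]1(C)[CH2:9][N:2](C)[C:3]1=O>>CCC[C:7](C)=[CH2:9].C[N:2]=[C:3]=O`, what does the group on C7 do to this reaction, trifluoromethyl in the one and propyl in the other?

Two bonds have to break, C7-C3 and C9-N2, and the ring falls apart into two molecules. No bond forms between atoms that were apart in the reactant. C7-C9 rises to a double bond and N2-C3 rises to a double bond. Each reactant holds a four-membered ring with a carbonyl group in it. C3 carries the carbonyl oxygen, N2 carries a methyl group, and C7 carries a methyl group beside the group that varies. One product keeps N2 and C3, the other keeps C7 and C9 with the varied group.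

The change therefore sits directly on a reacting atom: C7 loses its bond to C3 and ends in a double bond to C9. C3 and C9 are its neighbours in the ring, and N2 is not bonded to C7.

Three things are open. How high is the barrier with each group? What happens at each transition state to the two breaking bonds? Where does the step end?

Here the level is ωB97M-V/def2-TZVP//B3LYP-D3(BJ)/def2-SVP in the gas phase, energies are told in electronic energy and a barrier is measured from the reactant at its lowest located minimum, save where something else is named. With the group on C7 exchanged, from the propyl member to the trifluoromethyl member the barrier in electronic energy above the reactant at its lowest located minimum at ωB97M-V/def2-TZVP//B3LYP-D3(BJ)/def2-SVP in the gas phase goes up by 1.1 kcal/mol, from 60.2 kcal/mol to 61.3 kcal/mol.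

Now the transition states, one bond at a time. Bond orders are Wiberg bond orders in the IAO basis, at B3LYP-D3(BJ)/def2-SVP. The varied group sits on C7. The bond to ask about next is C7-C3. What share of its change has it made in each member? In the calculation, the share of its change in bond order that C7-C3 has made at the transition state of the trifluoromethyl member, 61%, is larger than that at the transition state of the propyl member, 53%. The other breaking bond, C9-N2, has C9, a neighbour of C7, at one end. How far has it come? As computed, the share of its change in bond order that C9-N2 has made at the transition state of the trifluoromethyl member, 70%, is smaller than that at the transition state of the propyl member, 77%. Within the propyl member, the two bonds can be set side by side: at the transition state of the propyl member, C9-N2 is further along than C7-C3.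

And the mean over the two bonds? The mean share of their change in bond order that the two breaking bonds have made at the transition state of the propyl member, 65%, and that at the transition state of the trifluoromethyl member, 66%, are about the same. Placed along the path, the transition state is late in both members. How evenly do the two bonds change? The synchronicity at the transition state of the propyl member, 0.81, is smaller than that at the transition state of the trifluoromethyl member, 0.93.

Where does the step end? The reaction energy in electronic energy between the separate, relaxed molecules of the two sides at ωB97M-V/def2-TZVP//B3LYP-D3(BJ)/def2-SVP in the gas phase for the propyl member, 17.8 kcal/mol, and that for the trifluoromethyl member, 17.9 kcal/mol, are about the same.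

A second pair of barriers remains: the barrier in electronic energy above the reactant at its lowest located minimum at B3LYP-D3(BJ)/def2-SVP in the gas phase for the propyl member, 58.2 kcal/mol, and that for the trifluoromethyl member, 59.1 kcal/mol, are about the same.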